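A: The same drawing serves both sides of the step: `COc1ncc(-c2cc([O:7][CH:4]3[CH2:2][CH2:5][O:1][CH2:6][CH2:3]3)c3nc(N)nc(C)c3c2)cc1NS(=O)(=O)c1ccc(F)cc1` The fused ring system, the pyridine and the fluorophenyl sulfonamide stay as they are.

B: The moving part is the ring C5-C2-C4-C3-C6-O1, attached to the fused rings through O7 on C4.

A: No bond forms or breaks: this is a tetrahydropyran ring leaving its chair.

B: The forecaster, seeing only the drawing and the motion, started from the familiar cost of distorting a cyclohexane-like chair, with eclipsing along C2-C4, C4-C3, C5-C2 and C3-C6 plus some cross-ring crowding. It reckoned that O1, carrying no hydrogens, relieves a little eclipsing through its shorter carbon-oxygen bonds and softer torsions, while the tighter ring takes a little back, leaving values near the carbocyclic ones. It saw no strain to release at C4, and it placed O7 pseudo-equatorial in the twist-boat for little penalty. The fused aromatic system beyond O7 can rotate away, it thought, leaving only weak contacts with ring hydrogens. It allowed a minor energy shift from the changing dipoles of C4-O7 and the ring ether, and it treated the sulfonamide and pyridine as remote spectators. It therefore settled on a half-chair-like barrier and a twist-boat lying above the chair.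

A: What did the ring do?

B: In the chair, O7 on C4 is equatorial. The ring starts as a chair and ends as a twist-boat. The ring's puckering amplitude is 0.57 Å in the chair, 0.58 Å at the transition state and 0.77 Å in the twist-boat.

A: This is the first leg of a ring inversion; the way on to the other chair was not computed.

B: And the energies?

A: Barriers are gas-phase electronic energies above the starting form.

B: In place of DFT stands OrbMol v2, a neural network potential whose teacher was ωB97M-V/def2-TZVPD; only one starting conformer was followed.

A: The calculation gives a 10.7 kcal/mol barrier and a barrier of 4.9 kcal/mol for the way back. The second minimum sits 5.8 kcal/mol above the first.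

B: The forecast of 10.5 kcal/mol for the barrier was 0.2 kcal/mol too low. For end minus start the guess was 5.5 kcal/mol, 0.3 kcal/mol too low.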